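On the left of `CN(C)C(=O)[C:6]([S:5][CH2:9][CH:7]=[CH2:2])=[CH2:1]>>CN(C)C(=O)[C:6](=[S:5])[CH2:1][CH2:2][CH:7]=[CH2:9]`, C6 carries three groups: the sulfur S5, a dimethylamide group joined through its carbonyl carbon, and the methylene end C1, held to C6 by a double bond. S5 also bears the methylene carbon C9, which is bonded to the methine carbon C7, and C7 is doubly bonded to the methylene end C2. The reactant is a sulfide with two carbon arms on S5: a vinyl arm whose inner carbon holds the amide, and an unsubstituted allyl arm. The step drawn here, read from left to right, is a Claisen-type [3,3]-sigmatropic rearrangement of an allyl vinyl or allyl aryl ether, sulfide or amine. In the drawing, C1-C2 forms, joining the outer ends of the two carbon-carbon double bonds, and S5-C9 breaks. C6-S5 rises to a double bond and C1-C6 drops to a single bond; in the allyl arm, C9-C7 rises to a double bond and C7-C2 drops to a single bond. New in the product is a carbon-sulfur double bond beside the amide carbonyl, with S5 bonded to C6 alone, and a chain in which C1 and C2 are linked methylene groups leading to a terminal alkene. In this class one molecule passes through the saddle point; level, geometries and harmonic frequencies: B3LYP-D3(BJ)/def2-SVP, gas phase; both barriers count from the reactant at its lowest located minimum. Vibrations keep half a quantum each even at absolute zero: the zero-point energy; its change on the way to the saddle point goes into the barrier. A correction of +0.1 kcal/mol leads from this step's barrier of 15.9 kcal/mol in electronic energy to 16.0 kcal/mol with zero-point energy. 2,211 of this class's steps give a median correction of -1.4 kcal/mol; their middle four fifths span -1.8 kcal/mol to -0.9 kcal/mol; the step told here lies over that range. With 1.4 kcal/mol taken off, the electronic barrier met the barrier with zero-point energy within 0.5 kcal/mol in at least four of five counted steps; the same serves for a further step of the class. Applied here the rule yields 14.5 kcal/mol, the calculation 16.0 kcal/mol; that leaves 1.5 kcal/mol, which is outside the margin.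

How often such an estimate holds was counted on some computed cases of the class; for further cases it may hold less often.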